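`C=C[N:8]=[N+:5]=[N-:7].C[C:6]#[C:2]c1ccccn1>>C=C[n:8]1[n:5][n:7][c:6](C)[c:2]1-c1ccccn1`

`CC[N:8]=[N+:5]=[N-:7].C[C:6]#[C:2]c1ccccn1>>CC[n:8]1[n:5][n:7][c:6](C)[c:2]1-c1ccccn1`

One class holds both reactions shown: taken from left to right as drawn, either one is a 1,3-dipolar cycloaddition of an azide to an alkyne.

The one change between the two drawings is the group on N8: a vinyl group in the vinyl member, an ethyl group in the ethyl member. On the left-hand side of each reaction stand two molecules: an organic azide, the chain N8, N5, N7 with the group on N8, and an alkyne common to both members, with a methyl group on C6 and a pyridine ring on C2, joined through the ring carbon next to the pyridine nitrogen. On the right-hand side stands one molecule, a triazole with a five-membered ring. Going round that ring, the atoms are N8, N5, N7, C6 and C2. Two bonds are new, N8-C2 and N7-C6, and they close the ring. No pair of bonded atoms comes apart. C2-C6, a triple bond on the left, is a ring bond on the right, and N8-N5 and N5-N7, double bonds on the left, are ring bonds too; the formal charges on N5 and N7 are gone. The changed group sits directly on N8, an atom that takes a new bond, on both sides of each reaction. On the right, N8 is bonded to C2, which carries the pyridine ring, so the two groups stand on neighbouring ring atoms.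

A difference of 1.0 kcal/mol or less is too close to call; above that, the lower reaction energy is the more negative or less positive one; the four reaction energies are electronic energies, computed for the gas phase; structures are not part of the comparison: reactants and products are those optimised at B3LYP-D3(BJ)/def2-SVP for both levels; one definition serves both members: right-hand side less left-hand side, taken between the separate, relaxed molecules of the two sides.

At B3LYP/def2-SVP the vinyl member shows a reaction energy of -64.0 kcal/mol, the ethyl member one of -68.3 kcal/mol: the ethyl member is lower in reaction energy by 4.3 kcal/mol.

The vinyl member's reaction energy at B3LYP-D3(BJ)/def2-SVP amounts to -72.1 kcal/mol, the ethyl member's to -77.0 kcal/mol; the difference comes to 4.9 kcal/mol, and the lower value belongs to the ethyl member.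

Run the ethyl member's reaction forwards and the vinyl member's backwards, on paper: the energy of that exchange is the ethyl member's reaction energy less the vinyl member's.

Putting B3LYP-D3(BJ)/def2-SVP in place of B3LYP/def2-SVP shifts the vinyl member's reaction energy by -8.1 kcal/mol and the ethyl member's by -8.7 kcal/mol: the difference goes from -4.3 kcal/mol to -4.9 kcal/mol, a change of 0.6 kcal/mol.

For 420 pairs from 327 reactions of the class, a pair's difference changes by a median of 0.5 kcal/mol, against 6.4 kcal/mol for a reaction energy alone, both as sizes; in eight pairs out of ten the change is 1.0 kcal/mol or less; a lower member is named at B3LYP/def2-SVP in 267 pairs; at B3LYP-D3(BJ)/def2-SVP that member stays lower in 229, gives way in 3, and the call is too close in 35; this pair was itself counted.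

For a pair of the class that was not counted, take the difference as it stands at B3LYP/def2-SVP and use that value at B3LYP-D3(BJ)/def2-SVP: eight pairs out of ten stay within 1.0 kcal/mol; of the 267 ranked pairs the ranking survives in 229; the 0.5 kcal/mol of a difference compares with 6.4 kcal/mol for a reaction energy on its own: at least double; the counts compare one setting with the other and give no verdict on either level.

This pair: a change of 0.6 kcal/mol in the difference, within the 1.0 kcal/mol that covers eight pairs in ten; and the ethyl member keeps the lower reaction energy from B3LYP/def2-SVP to B3LYP-D3(BJ)/def2-SVP.

How often such an estimate holds was counted on some computed cases of the class; for further cases it may hold less often.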